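Start with the bonds: in `CCCC1(CCC)C[C:5](=[O+:4][O-:3])C1>>CCCC1(CCC)C[C:5]2(C1)[O:4][O:3]2`, C5-O3 forms, C5-O4 drops to a single bond, and no bond breaks. The step drawn here, read from left to right, is a closure of a carbonyl oxide to a dioxirane. Reading the left side as a synthetic chemist, I see C5 joined to O4 and O4 joined to O3, with the positive formal charge on O4 and the negative one on O3. The carbon ring in the drawing has four members, and the ring carbon opposite the oxygen-bearing one carries two propyl groups. The product keeps that ring and adds a second one of three members, sharing one carbon with the first.

Throughout, by bond order is meant the Wiberg bond order in the IAO basis, by charge the IAO charge, at B3LYP-D3(BJ)/def2-SVP. Three practical questions come up. How long is C5-O3 at the transition state? How much has each of the two carbon-oxygen bonds changed by then? Which way does charge shift on O3 and C5 on the way up?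

In the calculation, the saddle point has C5-O3 measuring 1.97 Å at the transition state, and the finished ring has C5-O3 measuring 1.38 Å at the product end of the path. The same structure shows a bond order of 0.37 for C5-O3 at the transition state and a bond order of 1.37 for C5-O4. C5-O3 has covered 12% of the way to its product bond order. This is an early transition state, and the path has a single stage.

Now the charges, atom by atom. The oxygen end comes out as O3 with a charge of -0.46 e at the reactant end of the path and O3 with a charge of -0.43 e at the transition state. The carbon end comes out as C5 with a charge of 0.31 e at the reactant end of the path and C5 with a charge of 0.43 e at the transition state.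

Next comes the cost of the step. For the energies, the setting, unless another is named: free energy (harmonic, 1 M), ωB97M-V/def2-TZVP//B3LYP-D3(BJ)/def2-SVP, the gas phase, with a barrier measured from the minimum at the reactant end of the path. How high is the barrier? The calculation gives a 16.8 kcal/mol barrier at ωB97M-V/def2-TZVP//B3LYP-D3(BJ)/def2-SVP in the gas phase, in free energy (harmonic, 1 M), above the minimum at the reactant end of the path. And where does the step end? The ring closure comes out with a reaction energy of -23.7 kcal/mol at ωB97M-V/def2-TZVP//B3LYP-D3(BJ)/def2-SVP in the gas phase, in free energy (harmonic, 1 M), between the minima at the two ends of the path.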